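What is the barrier for this step, and what does its transition state look like?

Let us start with a forecaster who had to answer that blind. It could see the drawn structures and the bonds that change, and it could see no number from the calculation. The step in front of it was `N#C[CH:6]=[CH2:8].O=[N+]([O-])c1ccc([C:1](=[O:2])[O:3][OH:9])cc1>>N#C[C@H:6]1[CH2:8][O:9]1.O=[N+]([O-])c1ccc([C:1]([OH:2])=[O:3])cc1`. The step drawn here, read from left to right, is an epoxidation of an alkene by a peracid (the Prilezhaev reaction). Partner A is `[CH2:8]=[CH:6]C#N`, which bears C6 and C8, and partner B is `[O:2]=[C:1]([O:3][OH:9])c1ccc([N+](=O)[O-])cc1`, which bears C1, O2, O3, H9 and O9.

Read the drawing with me before any energy comes in. In partner A, a double bond joins C6 and C8; C6 bears the cyano group, and C8 is a methylene end. In partner B, C1 carries O2 as a carbonyl oxygen and O3 as the start of the peroxy chain, O9 stands at the end of that chain with H9 on it, and the ring attached to C1 carries a nitro group in the para position. Now the changes. C8-O9 and C6-O9 form, so O9 ends up on both carbons of the former double bond. O9-O3 breaks. O9-H9 breaks and H9-O2 forms, so H9 passes from O9 to O2. C8-C6 drops to a single bond, C1-O2 drops to a single bond, and O3-C1 rises to a double bond. The products are `N#C[C@H]1CO1`, which holds a three-membered ring, and `O=C(O)c1ccc([N+](=O)[O-])cc1`.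

From these structures the forecaster reasoned that the cyano group would make partner A a poor nucleophile. It reasoned that the nitro group on partner B would make up for this only in part. It concluded that the barrier should stand above that of a simple alkyl-substituted alkene, and it guessed a figure for that barrier. The forecaster mistook C6 for the carbon more depleted of electron density, though the cyano group makes C8 the electron-poor end of the double bond, and on that mistaken premise it thought that O9 should come closer to C8. It guessed a length for C8-O9 on those grounds. It pictured O9-H9 as stretched but still largely intact, and it guessed a length for that bond as well. The forecaster concluded that long carbon-oxygen bonds, a partly broken peroxide bond and a proton only beginning to move would make the transition state central.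

Now to the calculation, and to energy. The level is ωB97M-V/def2-TZVP//B3LYP-D3(BJ)/def2-SVP in the gas phase, the energies are given in electronic energy and a barrier is counted from the complex of the two partners, unless something else is named. One way into the barrier is through the cost of shape: the electronic distortion energy of partner B at B3LYP-D3(BJ)/def2-SVP in the gas phase, 24.6 kcal/mol, is larger than that of partner A, 3.1 kcal/mol. Against that cost stands an electronic interaction energy of -11.4 kcal/mol between the two distorted partners at the transition state at B3LYP-D3(BJ)/def2-SVP in the gas phase. The 3.1 kcal/mol of electronic energy to distort partner A, the 24.6 kcal/mol of electronic energy to distort partner B and the electronic interaction energy of -11.4 kcal/mol between them add up to the barrier of 16.3 kcal/mol in electronic energy above the separated molecules at B3LYP-D3(BJ)/def2-SVP in the gas phase. The barrier your question asks about is a barrier of 34.5 kcal/mol above the complex of the two partners, in electronic energy at ωB97M-V/def2-TZVP//B3LYP-D3(BJ)/def2-SVP in the gas phase. The blind forecast of 22.0 kcal/mol for the barrier in electronic energy above the complex of the two partners at ωB97M-V/def2-TZVP//B3LYP-D3(BJ)/def2-SVP in the gas phase turned out 12.5 kcal/mol too low. The step as a whole has a reaction energy that comes to -49.9 kcal/mol between the minima at the two ends of the path, in electronic energy at ωB97M-V/def2-TZVP//B3LYP-D3(BJ)/def2-SVP in the gas phase.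

Next comes the transition state itself, which has a single imaginary frequency of 525i cm-1. The path runs in one stage. Take the bond to C8: the optimised structure has a C8-O9 distance of 1.84 Å at the transition state, and then a C8-O9 distance of 1.43 Å at the product end of the path. The blind forecast of 2.02 Å for C8-O9 at the transition state turned out 0.18 Å too long. C8-O9 at the transition state, 1.84 Å, is shorter than C6-O9, 2.25 Å. The peroxide link opens the path with an O9-O3 distance of 1.42 Å at the reactant end of the path and then has an O9-O3 distance of 1.81 Å at the transition state. The bond that H9 is making shows an H9-O2 distance of 1.61 Å. The bond that H9 is leaving starts with an O9-H9 distance of 0.99 Å at the reactant end of the path and then has an O9-H9 distance of 1.02 Å at the transition state. The forecast of 1.10 Å for O9-H9 turned out 0.08 Å too long, which counts as a hit.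

Lengths are one measure, and electrons give another. By bond order is meant the Wiberg bond order in the IAO basis, by charge the IAO charge, at B3LYP-D3(BJ)/def2-SVP. Between the two partners, partner A has given up 0.22 e of charge at the transition state, and partner B has taken up 0.22 e of charge at the transition state. For their frontier orbitals, the gap from the HOMO of partner B to the LUMO of partner A at B3LYP-D3(BJ)/def2-SVP, 6.3 eV, is larger than the gap from the HOMO of partner A to the LUMO of partner B at B3LYP-D3(BJ)/def2-SVP, 4.8 eV. Turning to the bonds, the bond order of C6-O9 at the transition state, 0.24, is smaller than that of C8-O9, 0.45, and the bond order of O9-O3 at the transition state, 0.53, is smaller than that of O9-H9, 0.70.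

That leaves the look of the transition state as a whole. C8-O9 stands at 48% of its change in bond order at the transition state, and O9-O3 stands at 46% of its change in bond order. C6-O9 stands at 26% of its change in bond order, H9-O2 stands at 13% of its change in bond order and O9-H9 stands at 12% of its change in bond order. Along the path C8-O9 and O9-O3 change together, and along the path C6-O9 lags behind C8-O9. On average the several forming and breaking bonds stand at 29% of their change in bond order at the transition state. The blind forecast that the transition state would be central does not hold: the transition state is early.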